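Which bonds change in this bicyclic molecule, and what comes off it?

Look at the groups on and next to the reacting atoms in `O=[C:4]1[O:8][C@@H:10]2[CH:3]=[CH:9][C@@:7]1(Cl)[C:5](Br)=[CH:6]2>>O=[C:4]=[O:8].Cl[c:7]1[cH:9][cH:3][cH:10][cH:6][c:5]1Br`: C7 bears a chlorine, its neighbour C5 bears a bromine, C10 bears a hydrogen, and C4 is a carbonyl carbon joined to the ring oxygen O8.

As drawn, from left to right, this step is a retro-Diels-Alder loss of carbon dioxide from the bicyclic adduct of a 2-pyrone and an alkyne.

The reactant `O=[C:4]1[O:8][C@@H:10]2[CH:3]=[CH:9][C@@:7]1(Cl)[C:5](Br)=[CH:6]2` has C7 and C10 as its bridgeheads, and three bridges run between them: C4 with O8, C9 with C3, and C5 with C6. Each pair of bridges closes a six-membered ring. C9-C3 and C5-C6 are drawn as double bonds.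

On the product side stand two separate molecules. One is carbon dioxide, `O=[C:4]=[O:8]`, made up of C4, O8 and the carbonyl oxygen. The other is `Cl[c:7]1[cH:9][cH:3][cH:10][cH:6][c:5]1Br`, a benzene ring of C7, C9, C3, C10, C6 and C5, with chlorine and bromine on neighbouring carbons.

C7-C4 and C10-O8 are gone, and no new bond joins atoms that stand apart in the reactant. O8-C4 rises to a double bond. C7-C9, C7-C5, C3-C10 and C10-C6, single in the reactant, gain double-bond character in the benzene ring, and C9-C3 and C5-C6 are ring bonds of it as well.

One set of geometries, optimised at B3LYP-D3(BJ)/def2-SVP, serves both levels; each reaction energy is taken between the separate, relaxed molecules of the two sides; the energies are electronic, in the gas phase. From B3LYP/def2-SVP to B3LYP-D3(BJ)/def2-SVP this step's reaction energy goes from -59.5 kcal/mol to -53.3 kcal/mol: the reaction energy shifts by +6.2 kcal/mol. Among the 367 steps counted for this class, the same change of level shifts the reaction energy by +5.7 kcal/mol in the median, by +5.4 kcal/mol to +6.4 kcal/mol in eight of ten; among those counted, this step lies inside that span. For a further step of this class, the reaction energy at B3LYP-D3(BJ)/def2-SVP is estimated as the one at B3LYP/def2-SVP plus 5.7 kcal/mol; the margin is 0.7 kcal/mol, as far as that span reaches from the median; such a margin covers the move from one level to the other and says nothing of the error left at the second. On this step: -59.5 kcal/mol plus 5.7 kcal/mol gives -53.8 kcal/mol; at B3LYP-D3(BJ)/def2-SVP the calculation gives -53.3 kcal/mol, a gap of 0.5 kcal/mol, inside the margin.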